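Take the drawing first: `C[CH2:3][OH:1].C[C@@H](c1ccoc1)[CH:7]=[O:2]>>C[CH:3]=[O:1].C[C@@H](c1ccoc1)[CH2:7][OH:2]`. On the left, C3 carries a methyl group, the hydroxyl oxygen O1 and H3. C7 is an aldehyde carbon double-bonded to O2, and its neighbouring carbon bears a methyl group and a furan ring. Which bonds must change? H3-C7 and H1-O2 form, while H3-C3 and O1-H1 break. C3-O1 rises to a double bond and C7-O2 drops to a single bond.

As drawn, from left to right, this step is an uncatalysed transfer of two hydrogens from an alcohol to a carbonyl group.

What could be foreseen from the structures alone? The forecaster reasoned that no metal or acid stood by to polarise the carbonyl. It reasoned that H3 had to move as a hydride and that H1 had to move as a proton. The forecaster expected charge separation at the saddle point, and it judged that this step should be hard. And the balance of the two sides? The forecaster reasoned that each side held one carbonyl and one carbinol, so the energy change should be small. It expected the branched aldehyde to be slightly better stabilised than the plain one, so the step should run faintly uphill.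

Now a sceptic must ask how high the saddle point stands, and on which scale. Unless something else is named, an energy here is an electronic energy at ωB97M-V/def2-TZVP on geometries from B3LYP-D3(BJ)/def2-SVP in the gas phase and a barrier is counted from the separated molecules. The calculation arrives at a barrier that comes to 27.1 kcal/mol above the separated molecules, in electronic energy at ωB97M-V/def2-TZVP//B3LYP-D3(BJ)/def2-SVP in the gas phase. As for that height, the blind forecast of 42.0 kcal/mol for the barrier in electronic energy above the separated molecules at ωB97M-V/def2-TZVP//B3LYP-D3(BJ)/def2-SVP in the gas phase lies 14.9 kcal/mol over the calculated value.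

Is a bare electronic energy the whole answer? Zero-point energy is the vibrational energy that a molecule keeps even at absolute zero. Counting it leaves a barrier that comes to 24.4 kcal/mol above the separated molecules, in electronic energy with zero-point energy at ωB97M-V/def2-TZVP//B3LYP-D3(BJ)/def2-SVP in the gas phase. Thermal terms come next, and the enthalpy scale shows a barrier that comes to 23.6 kcal/mol above the separated molecules, in enthalpy at ωB97M-V/def2-TZVP//B3LYP-D3(BJ)/def2-SVP in the gas phase.

What does free energy say? The harmonic treatment yields a barrier that comes to 36.5 kcal/mol above the separated molecules, in free energy (harmonic, 1 atm) at ωB97M-V/def2-TZVP//B3LYP-D3(BJ)/def2-SVP in the gas phase. A separate handling of the low modes brings a barrier that comes to 37.3 kcal/mol above the separated molecules, in free energy (low modes after Grimme, 1 atm) at ωB97M-V/def2-TZVP//B3LYP-D3(BJ)/def2-SVP in the gas phase. One question remains, the standard state. With the harmonic treatment, that choice gives a barrier that comes to 34.6 kcal/mol above the separated molecules, in free energy (harmonic, 1 M) at ωB97M-V/def2-TZVP//B3LYP-D3(BJ)/def2-SVP in the gas phase. With the low modes handled separately, the same choice gives a barrier that comes to 35.4 kcal/mol above the separated molecules, in free energy (low modes after Grimme, 1 M) at ωB97M-V/def2-TZVP//B3LYP-D3(BJ)/def2-SVP in the gas phase.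

Where does the step lead? The step has a reaction energy of -1.8 kcal/mol between the separate, relaxed molecules of the two sides, in electronic energy at ωB97M-V/def2-TZVP//B3LYP-D3(BJ)/def2-SVP in the gas phase. The blind forecast of 1.5 kcal/mol for the reaction energy in electronic energy between the separate, relaxed molecules of the two sides at ωB97M-V/def2-TZVP//B3LYP-D3(BJ)/def2-SVP in the gas phase lies 3.3 kcal/mol over the calculated value. The path has a reaction energy of -0.8 kcal/mol between the minima at the two ends of the path, in electronic energy at ωB97M-V/def2-TZVP//B3LYP-D3(BJ)/def2-SVP in the gas phase. The geometry method gives a reaction energy of -0.5 kcal/mol between the minima at the two ends of the path, in electronic energy at B3LYP-D3(BJ)/def2-SVP in the gas phase.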